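How much does the barrier of this step differ from one level of theory to another?

Let us begin with the groups on the reacting atoms in `Fc1cccc([N:9]=[N+:5]=[N-:1])c1.C[C:4]#[C:6]C(F)F>>C[c:4]1[n:1][n:5][n:9](-c2cccc(F)c2)[c:6]1C(F)F`. N9 of the azide carries a benzene ring with a fluorine meta to it, and N1 is the free end of the azide. On the alkyne, C4 bears a methyl group and C6 bears a difluoromethyl group. The drawing has N9-C6 and N1-C4 as the two new bonds. In the product, C4, N1, N5, N9 and C6 make up a ring of five atoms, with the methyl group on C4 and the difluoromethyl group on C6. As drawn, from left to right, this step is a 1,3-dipolar cycloaddition of an azide to an alkyne.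

The saddle point and the minima on both sides were optimised at B3LYP-D3(BJ)/def2-SVP in gas phase, and every other level is a single point on those geometries. That leaves two open questions. What barrier does each level give? And how far does each stand from the geometry's own level?

Let us fix the convention: what follows is electronic energy at B3LYP-D3(BJ)/def2-SVP in the gas phase, with each barrier counted from the complex of the two partners, wherever nothing else is named. For this saddle point the calculation gives a 20.8 kcal/mol barrier at B3LYP-D3(BJ)/def2-SVP in the gas phase, in electronic energy, above the complex of the two partners. Next comes a 21.0 kcal/mol barrier at B3LYP/def2-SVP//B3LYP-D3(BJ)/def2-SVP in the gas phase, in electronic energy, above the complex of the two partners. A change of basis set brings a 22.6 kcal/mol barrier at B3LYP-D3(BJ)/def2-TZVP//B3LYP-D3(BJ)/def2-SVP in the gas phase, in electronic energy, above the complex of the two partners. Three further levels remain, taken one at a time. The first of them yields a 25.9 kcal/mol barrier at M06-2X/6-311+G(d,p)//B3LYP-D3(BJ)/def2-SVP in the gas phase, in electronic energy, above the complex of the two partners. The second yields a 25.5 kcal/mol barrier at ωB97X-D/6-311+G(d,p)//B3LYP-D3(BJ)/def2-SVP in the gas phase, in electronic energy, above the complex of the two partners. The third yields a 24.7 kcal/mol barrier at ωB97M-V/def2-TZVP//B3LYP-D3(BJ)/def2-SVP in the gas phase, in electronic energy, above the complex of the two partners.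

Now the reaction energies, with the levels in the same order. The series opens with a -61.3 kcal/mol reaction energy at B3LYP-D3(BJ)/def2-SVP in the gas phase, in electronic energy, between the minima at the two ends of the path, and next comes a -60.4 kcal/mol reaction energy at B3LYP/def2-SVP//B3LYP-D3(BJ)/def2-SVP in the gas phase, in electronic energy, between the minima at the two ends of the path. Then stand a -55.0 kcal/mol reaction energy at B3LYP-D3(BJ)/def2-TZVP//B3LYP-D3(BJ)/def2-SVP in the gas phase, in electronic energy, between the minima at the two ends of the path and a -61.5 kcal/mol reaction energy at M06-2X/6-311+G(d,p)//B3LYP-D3(BJ)/def2-SVP in the gas phase, in electronic energy, between the minima at the two ends of the path. The series closes with a -63.6 kcal/mol reaction energy at ωB97X-D/6-311+G(d,p)//B3LYP-D3(BJ)/def2-SVP in the gas phase, in electronic energy, between the minima at the two ends of the path and a -63.9 kcal/mol reaction energy at ωB97M-V/def2-TZVP//B3LYP-D3(BJ)/def2-SVP in the gas phase, in electronic energy, between the minima at the two ends of the path.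

That brings us to the second question, and the barriers again. Take the dispersion term to start: at B3LYP-D3(BJ)/def2-SVP, in electronic energy, the D3(BJ) dispersion term moves the barrier, counted from the complex of the two partners, by 0.2 kcal/mol: the two values count as about the same. Then the basis set: set against B3LYP-D3(BJ)/def2-SVP, B3LYP-D3(BJ)/def2-TZVP//B3LYP-D3(BJ)/def2-SVP raises the barrier, counted from the complex of the two partners, by 1.8 kcal/mol; both barriers are in electronic energy in the gas phase. Next in the series, set against B3LYP-D3(BJ)/def2-SVP, M06-2X/6-311+G(d,p)//B3LYP-D3(BJ)/def2-SVP raises the barrier, counted from the complex of the two partners, by 5.1 kcal/mol; both barriers are in electronic energy in the gas phase. After that, set against B3LYP-D3(BJ)/def2-SVP, ωB97X-D/6-311+G(d,p)//B3LYP-D3(BJ)/def2-SVP raises the barrier, counted from the complex of the two partners, by 4.7 kcal/mol; both barriers are in electronic energy in the gas phase. And to finish, set against B3LYP-D3(BJ)/def2-SVP, ωB97M-V/def2-TZVP//B3LYP-D3(BJ)/def2-SVP raises the barrier, counted from the complex of the two partners, by 3.9 kcal/mol; both barriers are in electronic energy in the gas phase.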